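Start with the drawing, and look at what sits on the reacting atoms: `C1CC1[NH2+:1][BH3-:4].C[C:2](CC(F)F)=[O:5]>>C1CC1[NH:1][BH2:4].C[C@@H:2](CC(F)F)[OH:5]`. As drawn, from left to right, this step is a transfer of two hydrogens from an amine borane to a carbonyl group.

On the left you have two molecules. What is on N1? You find a cyclopropyl ring, the boron B4, the hydrogen H1 and one further hydrogen, and N1 carries a formal positive charge. B4 bears three hydrogens, H4 among them, and carries a formal negative charge. The other molecule is a ketone: C2 holds a double bond to O5, a methyl group and a methylene group, and the carbon beyond that methylene bears two fluorines and a hydrogen.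

And on the right? You again have two molecules, neither with a formal charge. In one, N1 bears the cyclopropyl ring, one hydrogen and B4, and B4 bears two hydrogens. The other is an alcohol. Which bonds are new? H1-O5 forms, and H4-C2 forms. Which are gone? H1-N1 breaks, and B4-H4 breaks. C2-O5 drops to a single bond. What does C2 hold now? It holds the methyl group, the difluorinated chain, H4 and O5, and it is drawn with a defined configuration.

Each reaction energy is taken between the separate, relaxed molecules of the two sides; both levels are run on one set of geometries, from B3LYP-D3(BJ)/def2-SVP; electronic energies in the gas phase are used throughout. From M06-2X/def2-TZVP to ωB97M-V/def2-TZVP this step's reaction energy goes from -23.0 kcal/mol to -20.7 kcal/mol; the shift is +2.3 kcal/mol. For this class (296 counted steps), the same change of level shifts the reaction energy by +2.3 kcal/mol in the median, by +2.0 kcal/mol to +2.7 kcal/mol in eight of ten; this step, one of those counted, lies inside that span. For a further step of this class, the class's rule gives that step's reaction energy at ωB97M-V/def2-TZVP as the one at M06-2X/def2-TZVP plus 2.3 kcal/mol; 0.4 kcal/mol is the margin (how far that span reaches from its median); that margin is on the change of level alone. Worked on this step, -23.0 kcal/mol plus 2.3 kcal/mol makes -20.7 kcal/mol: the value at ωB97M-V/def2-TZVP, to the tenth.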